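`C[CH:9](O)CC(N)(N)[C:1](=O)[OH:2]`

C9-C1 and O2-H9 to make, C9-H9 and C1-O2 to break: those are the bonds of `C[CH:9](O)CC(N)(N)[C:1](=O)[OH:2]>>C[C:9]1(O)CC(N)(N)[C:1]1=O.[OH2:2]`. The steps classed with this one are steps that start from one molecule, taken from two public data sets and computed anew; they share one pattern of bonds with it: a carbon-carbon bond forms, a hydrogen-oxygen bond forms, a carbon-hydrogen bond breaks and a carbon-oxygen bond breaks. Membership goes by the changing bonds and by which of them share an atom, not by what else the molecule bears; the largest member has 10 non-hydrogen atoms.

The starting material is one open-chain molecule, a carboxylic acid with a secondary alcohol along its chain. C1 is the acid carbon: it carries a double bond to its oxygen, the hydroxyl oxygen O2, and a carbon that bears two amino groups. That carbon is joined to a methylene group, and the methylene group is joined to C9. C9 is the alcohol carbon: it carries its own hydroxyl group, a methyl group and the hydrogen H9. Counted along the chain, C1 and C9 stand three bonds apart, with two carbons between them. O2 sits on C1 and H9 sits on C9, so each end of this stretch of chain holds one of the two atoms that are to go. C1-O2 breaks and C9-H9 breaks. O2-H9 forms, and those two atoms depart as a molecule of water. C9-C1 forms and joins the two ends of the stretch. At the saddle point, C9, H9, O2 and C1 form a ring of four atoms.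

The organic product is a cyclobutanone, with a new four-membered carbon ring. C1 is now its ketone carbon, and C9 now bears a ring bond to C1 in place of its hydrogen.

On geometries from B3LYP-D3(BJ)/def2-SVP throughout: electronic energies in the gas phase, with barriers from the minimum at the reactant end of the path. From B3LYP/def2-SVP to B3LYP-D3(BJ)/def2-SVP this step's barrier goes from 89.0 kcal/mol to 88.1 kcal/mol: by -0.9 kcal/mol. The 37 steps of its class computed alike show -0.8 kcal/mol in the median for that change, eight of ten between -1.6 kcal/mol and -0.3 kcal/mol: this step lies inside that span. What to allow for on a next step of this class computed alike: 0.8 kcal/mol around the barrier at B3LYP/def2-SVP with the class's median added, as in eight of ten or more of these steps. Left as it stands, this step's 89.0 kcal/mol at B3LYP/def2-SVP lies 0.9 kcal/mol from its barrier at B3LYP-D3(BJ)/def2-SVP; the sum with the median, 88.2 kcal/mol, is 0.1 kcal/mol off, within the allowance. This step is itself among the 37 steps counted.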